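Notes for later. What the forecaster could see: the structures, the bonds that change, the level, the medium and what was asked. What it could not see: any number from the calculation.

Read the drawing first: `Cl[C:9]1=[CH:4]C[CH:3]=[CH:6]1.COc1ccccc1[CH:2]=[O:5]>>COc1ccccc1[C@H:2]1[C@H:4]2C[C@H:3]([CH:6]=[C:9]2Cl)[O:5]1`. As drawn, from left to right, this step is a hetero-Diels-Alder reaction of a diene with a heterodienophile. Partner A is `Cl[C:9]1=[CH:4]C[CH:3]=[CH:6]1`, which bears C3, C4, C6 and C9, and partner B is `COc1ccccc1[CH:2]=[O:5]`, which bears C2 and O5. The ends of the diene are C4 and C3, with the methylene group between them and the chlorine on C9. The aldehyde carbon C2 bears the aryl ring, whose methoxy group stands ortho. C4 closes onto C2 and C3 closes onto O5, so two bonds form: C4-C2 and C3-O5. C2-O5 drops to a single bond. C4-C9 and C6-C3 drop to single bonds, and C9-C6 rises to a double bond. The path here is exo, and the reacting atoms form a ring of six atoms at the transition state.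

The forecaster judged the aldehyde a poor partner for a diene without a catalyst. It reasoned that the strong carbon-oxygen double bond and a weak orbital match would push the barrier up. It thought that the ortho methoxy group would feed density into C2 and make the aldehyde less electrophilic. It expected the chlorine on C9 to draw density from the diene. The cost of bringing two molecules together should come on top of that. For the lengths, the forecaster reasoned that C2 would be the electrophilic end and C4 the nucleophilic end, so C4-C2 should be the tighter contact. It thought that the electron pair on oxygen would repel the incoming diene carbon and keep C3-O5 long. It expected an exergonic step with the carbon-carbon bond formed further than the carbon-oxygen bond. The forecaster concluded that the transition state would be central.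

Now the calculation. The path has a single stage, and the saddle point carries a single imaginary frequency of 541i cm-1. Unless the sentence names something else, read every energy as free energy (low modes after Grimme, 1 atm) at PBE0-D3(BJ)/def2-TZVP on geometries from B3LYP-D3(BJ)/def2-SVP in the gas phase and every barrier as measured from the separated molecules. By bond order is meant the Wiberg bond order in the IAO basis, by charge the IAO charge, at B3LYP-D3(BJ)/def2-SVP.

For the frontier orbitals, the gap from the HOMO of partner A to the LUMO of partner B at B3LYP-D3(BJ)/def2-SVP, 4.5 eV, is smaller than the gap from the HOMO of partner B to the LUMO of partner A at B3LYP-D3(BJ)/def2-SVP, 5.7 eV. As for charge, partner A has given up 0.26 e of charge at the transition state, and partner B has taken up 0.26 e of charge at the transition state. The two ends of the step are separated by a reaction energy that comes to 7.1 kcal/mol in free energy (low modes after Grimme, 1 atm) between the separate, relaxed molecules of the two sides at PBE0-D3(BJ)/def2-TZVP//B3LYP-D3(BJ)/def2-SVP in the gas phase. At this level the step is endergonic, so the forecaster's guess of an exergonic step does not hold. Splitting the climb into distortion and interaction, the 23.6 kcal/mol of electronic energy to distort partner A, the 15.4 kcal/mol of electronic energy to distort partner B and the electronic interaction energy of -23.1 kcal/mol between them add up to the barrier of 15.9 kcal/mol in electronic energy above the separated molecules at B3LYP-D3(BJ)/def2-SVP in the gas phase. The computed climb comes to a barrier of 31.9 kcal/mol in free energy (low modes after Grimme, 1 atm) above the separated molecules at PBE0-D3(BJ)/def2-TZVP//B3LYP-D3(BJ)/def2-SVP in the gas phase. The blind forecast of 34.0 kcal/mol for the barrier in free energy (low modes after Grimme, 1 atm) above the separated molecules at PBE0-D3(BJ)/def2-TZVP//B3LYP-D3(BJ)/def2-SVP in the gas phase came out 2.1 kcal/mol too high.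

On to the geometry. At the carbon end the optimised saddle point shows a C4-C2 distance of 1.97 Å at the transition state. The forecast of 2.05 Å for C4-C2 came out 0.08 Å too long, which counts as a hit. For comparison, the finished bond stands at a C4-C2 distance of 1.57 Å at the product end of the path. Over at the oxygen end, the structure has a C3-O5 distance of 2.04 Å at the transition state. The forecast of 2.40 Å for C3-O5 came out 0.36 Å too long. The finished bond there comes to a C3-O5 distance of 1.46 Å at the product end of the path.

The two new contacts carry a bond order of 0.51 for C4-C2 at the transition state and a bond order of 0.36 for C3-O5. Inside the diene ring the saddle point has a bond order of 1.43 for C9-C6, a bond order of 1.28 for C4-C9 and a bond order of 1.39 for C6-C3. The carbonyl group of partner B stands at a bond order of 1.36 for C2-O5. In the motion across the saddle, C4-C2 makes up 70% of the stretching of the two forming bonds in the imaginary mode, and C3-O5 makes up 30% of the stretching of the two forming bonds in the imaginary mode.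

How far have the bonds come? C4-C2 has covered 54% of the way to its product bond order at the transition state, and C3-O5 has covered 40% of the way to its product bond order. The two forming bonds have made 47% of their change in bond order on average. The blind forecast that the transition state would be central holds: the saddle point is central.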